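`O=C(C(F)(F)F)/[CH:6]=[S+:8]/[O-:5].CCCC[C:4]#[CH:1]`

Two partners meet here, and the drawn structures already name the atoms that matter. In the sulfine, C6 carries one hydrogen and a carbonyl group, and the carbon of that carbonyl group bears a trifluoromethyl group. C6 is double-bonded to S8, which bears a formal positive charge, and S8 is joined to O5, which bears a formal negative charge. The sulfine thus offers a chain of three atoms, C6, S8 and O5. In the alkyne, C1 is the terminal carbon with its hydrogen, and C4 carries an unbranched butyl chain. The reaction as drawn is `O=C(C(F)(F)F)/[CH:6]=[S+:8]/[O-:5].CCCC[C:4]#[CH:1]>>CCCC[C:4]1=[CH:1][O:5][S:8][C@H:6]1C(=O)C(F)(F)F`.

As drawn, from left to right, this step is a 1,3-dipolar cycloaddition of a sulfine (a thiocarbonyl oxide) to an alkyne. This sulfine has two forms, and this step starts from the one with the larger group on carbon across from the oxygen; its barrier and reaction energy count from that form alone.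

Read across the arrow, two bonds form: C6-C4 and O5-C1. C6-S8 drops to a single bond. C4-C1 is drawn triple on the left and double on the right. C4, C1, O5, S8 and C6 make up the ring of five atoms drawn on the right. Neither S8 nor O5 bears a formal charge there. In that ring, C1 keeps its hydrogen, C4 keeps the butyl chain, and C6 keeps its hydrogen and the carbonyl group.

Two conventions apply from here on. Unless something else is named, an energy here is an electronic energy at B3LYP-D3(BJ)/def2-SVP in the gas phase and a barrier is counted from the complex of the two partners. Bond orders are Wiberg bond orders in the IAO basis. Along the path the bonds change in one stage.

What distances and bond orders do C6-C4 and O5-C1 show on the climb? In the calculation, 24% of the way along the stretch of the path in which the bonds change, the electronic energy at B3LYP-D3(BJ)/def2-SVP in the gas phase lies 14.4 kcal/mol above the complex of the two partners; C6-C4 measures 2.44 Å (bond order 0.16), O5-C1 measures 2.24 Å (0.18).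

Where does the transition state lie on that stretch? 39% of the stretch of the path in which the bonds change lies before the transition state. Judged by how far the bond changes have come at the transition state, 31% on average (under 40% early, over 60% late), the transition state is early; the per cent of the stretch says where it lies on the way, which is another measure.

How high is the barrier at that point? The calculation finds a barrier that comes to 16.9 kcal/mol above the complex of the two partners, in electronic energy at B3LYP-D3(BJ)/def2-SVP in the gas phase. The same transition state carries a barrier that comes to 26.3 kcal/mol above the complex of the two partners, in electronic energy at ωB97M-V/def2-TZVP//B3LYP-D3(BJ)/def2-SVP in the gas phase.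

The bonds to look at again are C6-C4 and O5-C1. On the other side of the transition state, 51% of the way along the stretch of the path in which the bonds change, the electronic energy at B3LYP-D3(BJ)/def2-SVP in the gas phase lies 14.3 kcal/mol above the complex of the two partners; C6-C4 measures 2.16 Å (bond order 0.47), O5-C1 measures 1.92 Å (0.54). From the point at 51% of that stretch the energy has 69.3 kcal/mol yet to fall to the minimum at the product end of the path. For the whole path the calculation gives a -55.0 kcal/mol reaction energy between the minima at the two ends of the path, in electronic energy at B3LYP-D3(BJ)/def2-SVP in the gas phase. A basis as small as def2-SVP describes oxidised sulfur poorly. On the same geometries the more reliable ωB97M-V/def2-TZVP gives this step a reaction energy of -46.6 kcal/mol.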